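`N[CH:9](C[CH:8]=[O:2])[CH:6](O)[OH:3]`

At the saddle point the reacting atoms H3, O3, C6, C9, C8 and O2 close a ring of six atoms, and every bond that changes lies in that ring. The reactant `N[CH:9](C[CH:8]=[O:2])[CH:6](O)[OH:3]` carries at C9 an amino group, a carbon C6 that bears two hydroxyl groups, and a methylene group that leads to the aldehyde carbon C8. Going round the ring, O3-H3 breaks and O2-H3 forms, so the hydrogen passes from a hydroxyl oxygen to the aldehyde oxygen. C6-C9 breaks, which sets C6 free with its two oxygen atoms, and C6-O3 rises to a double bond. C9-C8 forms, while C8-O2 drops to a single bond. The products are `O=CO` and `N[CH:9]1C[CH:8]1[OH:2]`. In the second of these C9, the methylene carbon and C8 make up a ring of three carbon atoms, with the amino group and the new hydroxyl group on neighbouring carbons.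

How high is the barrier of such a step, and how does the number depend on the level at which the energy is evaluated? The geometries of the saddle point and of the minima on both sides were optimised once, and every other level is a single point on them. As for the convention, the level is B3LYP-D3(BJ)/def2-SVP in the gas phase and the energies are given in electronic energy, unless something else is named; a barrier is counted from the minimum at the reactant end of the path.

What does the dispersion term do to the barrier? At B3LYP-D3(BJ)/def2-SVP, in electronic energy, the D3(BJ) dispersion term moves the barrier, counted from the minimum at the reactant end of the path, by 0.0 kcal/mol, which counts as about the same. The next level to consider combines another functional with another basis set: set against B3LYP-D3(BJ)/def2-SVP, M06-2X/def2-TZVP//B3LYP-D3(BJ)/def2-SVP raises the barrier, counted from the minimum at the reactant end of the path, by 2.9 kcal/mol, both in electronic energy in the gas phase. For the last level in the series, set against B3LYP-D3(BJ)/def2-SVP, ωB97M-V/def2-TZVP//B3LYP-D3(BJ)/def2-SVP raises the barrier, counted from the minimum at the reactant end of the path, by 5.0 kcal/mol, both in electronic energy in the gas phase.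

The barriers themselves come next, level by level. Computed on the geometries optimised at B3LYP-D3(BJ)/def2-SVP, the saddle point's and those of the minima on both sides, the barrier in electronic energy above the minimum at the reactant end of the path in the gas phase comes to 51.6 kcal/mol at B3LYP-D3(BJ)/def2-SVP, 51.6 kcal/mol at B3LYP/def2-SVP, 54.5 kcal/mol at M06-2X/def2-TZVP and 56.7 kcal/mol at ωB97M-V/def2-TZVP.

What remains is the energy balance between the two ends of the path. At the geometry's own level the calculation finds an 8.9 kcal/mol reaction energy in electronic energy between the minima at the two ends of the path at B3LYP-D3(BJ)/def2-SVP in the gas phase. With the dispersion term left out the result is a 6.2 kcal/mol reaction energy in electronic energy between the minima at the two ends of the path at B3LYP/def2-SVP//B3LYP-D3(BJ)/def2-SVP in the gas phase. The third level yields a 10.8 kcal/mol reaction energy in electronic energy between the minima at the two ends of the path at M06-2X/def2-TZVP//B3LYP-D3(BJ)/def2-SVP in the gas phase. The fourth level yields an 11.3 kcal/mol reaction energy in electronic energy between the minima at the two ends of the path at ωB97M-V/def2-TZVP//B3LYP-D3(BJ)/def2-SVP in the gas phase.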